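In `C/[N:5]=[CH:8]/[CH:1]=[CH:4]\[O:6][SiH:9](C)C>>C[N:5](/[CH:8]=[CH:1]\[CH:4]=[O:6])[SiH:9](C)C` one bond has to be made and one has to be broken: N5-Si9 forms and O6-Si9 breaks. What does that mean for the molecule? The silyl group, Si9 with its hydrogen and two methyl groups, leaves the oxygen O6 and ends up on the nitrogen N5. Where do these two atoms stand in the reactant? At the two ends of one chain, O6, C4, C1, C8, N5, five atoms long. N5 carries a methyl group and a double bond to C8, so it is an imine nitrogen with no silicon on it. O6 carries C4 and Si9, by two single bonds. The drawn C1-C4 double bond has C8 and O6 on the same side.

Now count the valences with me. Once Si9 is bound to N5, the nitrogen has three single bonds, to its methyl group, to C8 and to Si9, so N5-C8 drops to a single bond. O6 has lost its silicon, so it needs a second bond to C4: C4-O6 rises to a double bond. That leaves C4 with one bond too many, so C1-C4 drops to a single bond, and then C8-C1 rises to a double bond. You can check this on the drawing: there are two double bonds on each side, N5-C8 and C1-C4 in the reactant, C8-C1 and C4-O6 in the product, where C4 and O6 make an aldehyde group. How many bonds change in all? Six: one made, one broken, four that change order, and all of them in this one step. What does the step cost?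

Each number in a solvent rests on single points at the gas-phase geometries, in electronic energy at B3LYP-D3(BJ)/def2-SVP, and is set against the gas phase; the barrier is counted from the minimum at the reactant end of the path; up to 0.5 kcal/mol counts as about the same. For this transfer of Si9 the calculation finds a barrier of 3.6 kcal/mol in the gas phase. With the conductor-like model, acetonitrile lowers the barrier by 1.7 kcal/mol; toluene lowers it by 0.9 kcal/mol. With SMD, acetonitrile lowers the barrier by 1.7 kcal/mol; toluene lowers it by 0.7 kcal/mol. Which of the two continuum models is used, the conductor-like one or SMD, moves the barrier by no more than 0.5 kcal/mol for either solvent. By charge is meant the IAO charge. The labelled atoms are the nitrogen N5, the carbons C8, C1 and C4, the oxygen O6 and the silicon Si9, and at them N5-Si9 forms, O6-Si9 breaks, C8-C1 and C4-O6 rise to double bonds, and N5-C8 and C1-C4 drop to single bonds. The labelled atoms bear about as much charge, whatever its sign, at the transition state as at the reactant end of the path. In every 100 steps computed alike whose labelled atoms bear about as much charge, signs aside, at the transition state, acetonitrile in the conductor-like model lowers the barrier in 48, raises it in 17 and leaves it about the same in 35: this step belongs to the 48 with the lower barrier; in SMD acetonitrile lowers this step's barrier.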